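`C[N+:6](=[CH2:5])[C-:1](C1OCCO1)[CH:4]=[C:9](C)[CH3:10]`

What does swapping an ethyl group for a 1,3-dioxolan-2-yl group on C1 do to a hydrogen transfer between two carbons that carry neither group? The step for the 1,3-dioxolan-2-yl member is drawn as `C[N+:6](=[CH2:5])[C-:1](C1OCCO1)[CH:4]=[C:9](C)[CH3:10]>>C[N:6]([CH3:5])/[C:1](C1OCCO1)=[CH:4]\[C:9](C)=[CH2:10]`, and the step for the ethyl member as `CC[C-:1]([N+:6](C)=[CH2:5])[CH:4]=[C:9](C)[CH3:10]>>CC/[C:1]([N:6](C)[CH3:5])=[CH:4]/[C:9](C)=[CH2:10]`. In both, H10 leaves C10 and lands on C5: H10-C5 forms and H10-C10 breaks. Along the chain, C4-C1 rises to a double bond, C9-C4 drops to a single bond, C10-C9 rises to a double bond and N6-C5 drops to a single bond. The varied group stands on C1, an atom that is part of this chain and takes no part in either bond to H10. C1 lies two bonds from C5 and three bonds from C10.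

What has to be known before anything is said about this group? How high is the barrier in each member? Does either bond to H10 stand apart at the saddle point? What charge does C5 carry there? Where does each step end?

The barrier comes first, and it needs a convention: here the level is ωB97M-V/def2-TZVP//B3LYP-D3(BJ)/def2-SVP in the gas phase, energies are told in electronic energy and a barrier is measured from the reactant at its lowest located minimum, save where something else is named. On that footing, going from the ethyl member to the 1,3-dioxolan-2-yl member raises the barrier in electronic energy above the reactant at its lowest located minimum at ωB97M-V/def2-TZVP//B3LYP-D3(BJ)/def2-SVP in the gas phase by 1.7 kcal/mol, from 8.2 kcal/mol to 9.9 kcal/mol.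

That is one number, and a sceptic wants to see the transition states behind it. Bond orders are Wiberg bond orders in the IAO basis and charges are IAO charges, at B3LYP-D3(BJ)/def2-SVP. C5 is the reacting carbon two bonds from C1, and the bond to ask about at the outset is H10-C5, with H10-C10 beside it. In the calculation, H10-C10 and H10-C5 are about equally far along at the transition state of the ethyl member, and H10-C10 and H10-C5 are about equally far along at the transition state of the 1,3-dioxolan-2-yl member. What about the place on the path? Here the transition state is early in both members.

What of the progress of these bonds, the charges on the hydrogen and its donor carbon, and the evenness of the change? The two members are about the same in the mean share of their change in bond order that the two forming and breaking bonds have made, the charge on H10, the charge on C10 and the synchronicity, all at the transition state.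

That leaves C5 itself, the methylene end of the reactant, which receives H10. The charge on C5 at the transition state of the ethyl member, -0.32 e, is more negative than that at the transition state of the 1,3-dioxolan-2-yl member, -0.29 e.

And where does each step end? The reaction energy in electronic energy between the reactant and the product, each at its lowest located minimum at ωB97M-V/def2-TZVP//B3LYP-D3(BJ)/def2-SVP in the gas phase for the ethyl member, -25.0 kcal/mol, is lower than that for the 1,3-dioxolan-2-yl member, -21.7 kcal/mol.

One check remains. The barrier in electronic energy above the reactant at its lowest located minimum at B3LYP-D3(BJ)/def2-SVP in the gas phase for the 1,3-dioxolan-2-yl member, 7.2 kcal/mol, is higher than that for the ethyl member, 5.7 kcal/mol.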